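Student: If a paper quotes a barrier for this cycloaddition, how high is that barrier once another level is put on the same structures?

Tutor: Let us begin with the structures as drawn. One molecule is `CO[c:9]1[cH:4][cH:6]o[cH:7]1`, a five-membered ring with one oxygen atom in it. C6 and C7 are the two ring carbons bonded to that oxygen. C9 bears the methoxy group and is bonded to C7; C4 bears a hydrogen and links C9 to C6. The other molecule is `C/[CH:1]=[CH:3]/[N+](=O)[O-]`. Its double bond runs between C1 and C3; C1 carries the methyl group, and C3 carries the nitro group, drawn with a positive nitrogen and a negative oxygen.

Now look at the product, `CO[C:9]1=[CH:4][C@@H:6]2O[C@H:7]1[C@H:1](C)[C@H:3]2[N+](=O)[O-]`. Two bonds form: C6-C3 is a new bond, and C7-C1 is a new bond. C3-C1 drops to a single bond. Within the former five-membered ring, C6-C4 drops to a single bond, C9-C7 drops to a single bond, and C4-C9 rises to a double bond. So the methoxy group ends up on the remaining double bond, next to the carbon that is now joined to the methyl-bearing C1, while the nitro-bearing C3 is joined to C6. The ring oxygen stays bonded to C6 and C7 and becomes a bridge. At the saddle point the reacting atoms form a ring of six atoms, and the arrangement is exo.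

Before any energy, the convention: the level is B3LYP-D3(BJ)/def2-SVP in the gas phase and the energies are given in electronic energy, unless something else is named; a barrier is counted from the separated molecules. All geometries, the saddle point and the minima on both sides, were optimised there; every other level is a single point on them.

How high is the climb at the geometry's own level, and where does the product lie? The optimised structures yield a barrier of 11.5 kcal/mol in electronic energy above the separated molecules at B3LYP-D3(BJ)/def2-SVP in the gas phase. For the product side, the result is a reaction energy of -16.0 kcal/mol in electronic energy between the separate, relaxed molecules of the two sides at B3LYP-D3(BJ)/def2-SVP in the gas phase.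

What does a second functional give with its two basis sets? With the first basis set, the single points yield a barrier of 11.2 kcal/mol in electronic energy above the separated molecules at M06-2X/6-31G(d)//B3LYP-D3(BJ)/def2-SVP in the gas phase, and set against B3LYP-D3(BJ)/def2-SVP, M06-2X/6-31G(d)//B3LYP-D3(BJ)/def2-SVP moves the barrier, counted from the separated molecules, by 0.4 kcal/mol, which counts as about the same, both in electronic energy in the gas phase. The accompanying value for the whole step is a reaction energy of -22.3 kcal/mol in electronic energy between the separate, relaxed molecules of the two sides at M06-2X/6-31G(d)//B3LYP-D3(BJ)/def2-SVP in the gas phase.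

With the second basis set the calculation finds a barrier of 12.4 kcal/mol in electronic energy above the separated molecules at M06-2X/6-311+G(d,p)//B3LYP-D3(BJ)/def2-SVP in the gas phase. As for the shift, set against B3LYP-D3(BJ)/def2-SVP, M06-2X/6-311+G(d,p)//B3LYP-D3(BJ)/def2-SVP moves the barrier, counted from the separated molecules, by 0.9 kcal/mol, which counts as about the same, both in electronic energy in the gas phase. Beside it stands a reaction energy of -20.2 kcal/mol in electronic energy between the separate, relaxed molecules of the two sides at M06-2X/6-311+G(d,p)//B3LYP-D3(BJ)/def2-SVP in the gas phase.

What remains is the third single-point level. Its energies come to a barrier of 15.4 kcal/mol in electronic energy above the separated molecules at ωB97M-V/def2-TZVP//B3LYP-D3(BJ)/def2-SVP in the gas phase and a reaction energy of -20.8 kcal/mol in electronic energy between the separate, relaxed molecules of the two sides at ωB97M-V/def2-TZVP//B3LYP-D3(BJ)/def2-SVP in the gas phase. As for the shift here, set against B3LYP-D3(BJ)/def2-SVP, ωB97M-V/def2-TZVP//B3LYP-D3(BJ)/def2-SVP raises the barrier, counted from the separated molecules, by 3.9 kcal/mol, both in electronic energy in the gas phase.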